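The trifluoromethyl member is `CCC[C:9]#[N+:5][S-:8].FC(F)(F)[C:7]#[CH:6]>>CCC[c:9]1[n:5][s:8][cH:6][c:7]1C(F)(F)F`, and the 2-thienyl member is `CCC[C:9]#[N+:5][S-:8].c1csc([C:7]#[CH:6])c1>>CCC[c:9]1[n:5][s:8][cH:6][c:7]1-c1cccs1`.

The pair shown is made of two reactions of a single class: from left to right as drawn, a 1,3-dipolar cycloaddition of a nitrile sulfide to an alkyne each time.

The single change between the two drawings is the group on C7: a trifluoromethyl group in the trifluoromethyl member, a 2-thienyl group in the 2-thienyl member. On the left-hand side of each reaction stand two separate molecules. One is the same nitrile sulfide in both, with a propyl chain on C9, C9 triple-bonded to N5, N5 bonded to S8, a formal plus charge on N5 and a formal minus charge on S8. The other is a terminal alkyne, with C7 triple-bonded to C6 and the hydrogen on C6. On the right-hand side of each stands one molecule with a five-membered ring of C9, N5, S8, C6 and C7. The ring brings two new bonds, C9-C7 and S8-C6. The two triple bonds are gone, C9-N5 and C7-C6 now being ring bonds, and the formal charges are gone as well. The changed group sits directly on C7 on both sides, on an atom whose bonds change. On the right-hand side, C9 and C6 are the ring neighbours of C7.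

Gas phase and electronic energy are common to the four reaction energies; lower means further towards the negative; at 1.0 kcal/mol or less apart, two reaction energies are too close to call; the same structures, those optimised at B3LYP-D3(BJ)/def2-SVP, are used at both levels; right-hand side less left-hand side, taken between the separate, relaxed molecules of the two sides: that is either member's reaction energy.

The trifluoromethyl member has a reaction energy of -80.0 kcal/mol at B3LYP/def2-SVP, the 2-thienyl member one of -69.4 kcal/mol: a difference of 10.6 kcal/mol, and the trifluoromethyl member lies lower.

The trifluoromethyl member's reaction energy at B3LYP-D3(BJ)/def2-SVP amounts to -88.0 kcal/mol, the 2-thienyl member's to -78.9 kcal/mol: a difference of 9.1 kcal/mol, and the trifluoromethyl member lies lower.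

Run the 2-thienyl member's reaction forwards and the trifluoromethyl member's backwards, on paper: the energy of that exchange is the 2-thienyl member's reaction energy less the trifluoromethyl member's.

As the level changes, the trifluoromethyl member's reaction energy shifts by -8.0 kcal/mol, the 2-thienyl member's by -9.5 kcal/mol: the difference goes from +10.6 kcal/mol to +9.1 kcal/mol, a change of 1.5 kcal/mol.

Within the class (363 counted pairs from 281 reactions), by size, reaction energies shift by 8.2 kcal/mol in the median and differences change by 0.3 kcal/mol; eight in ten differences change by no more than 0.9 kcal/mol; 216 pairs can be ranked at B3LYP/def2-SVP, and at B3LYP-D3(BJ)/def2-SVP the ranking is unchanged in 176, reversed in none and lost, as too close, in 40; this pair was itself counted.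

For a pair of the class that was not counted, the difference at B3LYP-D3(BJ)/def2-SVP can be put equal to the one at B3LYP/def2-SVP, a rule that is off by 0.9 kcal/mol or less eight times out of ten; in 176 of the 216 ranked pairs the lower member stays the same; one reaction energy alone shifts by 8.2 kcal/mol in the median, at least double the 0.3 kcal/mol of a difference; whether either level is right in itself, these counts do not say.

Carried over unchanged, this pair's difference would be off by 1.5 kcal/mol, outside the 0.9 kcal/mol allowed; and the trifluoromethyl member keeps the lower reaction energy from B3LYP/def2-SVP to B3LYP-D3(BJ)/def2-SVP.

How often such an estimate holds was counted on some computed cases of the class; for further cases it may hold less often.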